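In `C/[C:3](=[N:8]\N)[NH:5][C:7](=O)O>>[H]/[N:5]=[C:3](\C)[N:8](N)[C:7](=O)O`, C7-N8 forms and N5-C7 breaks. The steps classed with this one are steps that start from one molecule, taken from two public data sets and computed anew; they share one pattern of bonds with it: a carbon-nitrogen bond forms, a carbon-nitrogen bond breaks, a carbon-nitrogen single bond becomes a double bond and a carbon-nitrogen double bond becomes a single bond. The class takes in which changing bonds share an atom and leaves out all else in a structure; in size the members go up to 9 non-hydrogen atoms. The reactant `C/[C:3](=[N:8]\N)[NH:5][C:7](=O)O` is one open-chain molecule built around C3, a carbon that bears a methyl group, a double bond to N8 and a single bond to N5. N8 carries an amino group and no hydrogen of its own. N5 carries one hydrogen and links C3 to C7. C7 is the carbon of a carboxyl group, with a carbonyl oxygen and a hydroxyl group on it, and with N5 this group makes up a carbamic acid. Neither structure has a ring or a formal charge. The whole carboxyl group changes its nitrogen in this step: it leaves N5 and takes up a place on N8, the nitrogen on the other side of C3. N5-C3 rises to a double bond, and C3-N8 drops to a single bond. At the saddle point, C3, N5, C7 and N8 form a ring of four atoms. In the product `[H]/[N:5]=[C:3](\C)[N:8](N)[C:7](=O)O`, an isomer of the reactant, N8 bears the carboxyl group beside its amino group, and N5 is an imine nitrogen with its one hydrogen. The geometries come from B3LYP-D3(BJ)/def2-SVP; the barriers, electronic energies in the gas phase, count from the minimum at the reactant end of the path. This step's barrier is 50.1 kcal/mol at B3LYP-D3(BJ)/def2-SVP and 47.3 kcal/mol at ωB97M-V/def2-TZVP: it moves by -2.8 kcal/mol. Eight of ten of the 83 steps of its class computed alike show a move between -2.2 kcal/mol and +4.5 kcal/mol, with a median of -0.6 kcal/mol: this step lies under the lower end of that span. The class's median move, -0.6 kcal/mol, is smaller than the allowance, so it is the allowance that counts; what carries over to a next step computed alike is the barrier at B3LYP-D3(BJ)/def2-SVP plus the class's median, with an allowance of 5.1 kcal/mol, as an estimate of the barrier at ωB97M-V/def2-TZVP: the sum lay that near in eight of ten or more of the steps counted. Left as it stands, this step's 50.1 kcal/mol at B3LYP-D3(BJ)/def2-SVP lies 2.8 kcal/mol from its barrier at ωB97M-V/def2-TZVP; with the median added the sum reads 49.5 kcal/mol and misses by 2.2 kcal/mol: within the allowance; the allowance is the greater distance from the median to an end of the span, so a step past the end nearer the median may still lie within it. This step is one of the 83 steps counted.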